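Let us put on the board what the forecaster could see, and what it could not. It saw the two reactants, `C[C:7](C)=[NH:4]` and `N/[CH:1]=[CH:8]\N`, and the product `C[C:7]1(C)[NH:4][CH:8](N)[CH:1]1N`. It was told which bonds change, and it saw no number of any calculation.

We read the drawings ourselves before anything else. In the reactants C7 is double-bonded to N4 and carries two methyl groups. C1 and C8 are double-bonded to each other, and each carries an amino group. In the product the four labelled atoms make a four-membered ring. C7-C1 forms. N4-C8 forms. C7-N4 drops to a single bond, and C8-C1 drops to a single bond.

Now the forecast. The forecaster reasoned that a direct union of two double bonds is disfavoured by orbital symmetry, so the step should borrow polar character. It thought that the two amino groups make the alkene a nucleophile, and that C7 would be the accepting end of the imine. It therefore expected C7-C1 to be a partly made bond at the transition state, and it expected N4-C8 to be long there. N4 was expected to take up negative charge, while C8 was expected to be steadied by its own amino group.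

For the barrier, the forecaster argued that the disfavoured character and the small ring should push it up. It thought that the polarisation would bring it down, and that the absence of solvent would keep charge separation costly. The forecaster judged that the methyl groups on C7 would resist the approach. With one bond partly made and the other only beginning, it expected a central transition state.

What does the saddle point look like? The calculation gives lengths of 1.85 Å for C7-C1 and 2.42 Å for N4-C8 at the transition state. Before we speak of bond orders we fix the meaning of the words: the bond orders are of Wiberg's kind, in the IAO basis and the charges are IAO charges, at B3LYP-D3(BJ)/def2-SVP on the data set's geometries. On the two new bonds: the bond order of N4-C8 at the transition state, 0.17, is smaller than that of C7-C1, 0.58. On how far each has come: C7-C1 has made 61% of its change in bond order at the transition state, and N4-C8 has made 18% of its change in bond order. For the pair as a whole, the two forming bonds have made 39% of their change in bond order on average. The two former double bonds show a C7-N4 bond order of 1.25 and a C8-C1 bond order of 1.08. The charges come out as -0.77 e on N4 and 0.15 e on C8. The calculation also gives a synchronicity of 0.45 at the transition state.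

How high is it? We need a convention for the energies: unless something else is named, an energy here is an electronic energy at B3LYP-D3/TZVP in the gas phase, and a barrier is counted from the separate reactants, each as the data set optimised it on its own. The RGD1 data set gives the energies, at B3LYP-D3/TZVP; ours, on the set's geometries, are the bond orders and charges, at B3LYP-D3(BJ)/def2-SVP; the set assigned the saddle point to this reaction with a trained classifier, and it reports no path followed from it at a DFT level. The calculation gives a barrier in electronic energy at B3LYP-D3/TZVP in the gas phase (above the separate reactants, each as the data set optimised it on its own) that comes to 52.7 kcal/mol. Between the two sides it gives a -2.9 kcal/mol reaction energy in electronic energy at B3LYP-D3/TZVP in the gas phase (between the molecules of the two sides, each as the data set optimised it on its own). For the way back it gives a reverse barrier of 55.6 kcal/mol in electronic energy at B3LYP-D3/TZVP in the gas phase (above the product as the data set optimised it on its own).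

Now we go through the items one by one. On the carbon-carbon distance: the blind forecast of 2.10 Å for C7-C1 at the transition state was 0.25 Å too long. On the nitrogen-carbon distance: the forecast of 2.60 Å for N4-C8 was 0.18 Å too long. On the place of the saddle point: the blind forecast that the transition state would be central does not hold: the saddle point is early. On the height: the blind forecast of 28.0 kcal/mol for the barrier in electronic energy at B3LYP-D3/TZVP in the gas phase (above the separate reactants, each as the data set optimised it on its own) was 24.7 kcal/mol too low.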